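`C=[C:4]([C-:8]=[NH2+:1])/[C:6](O)=C\C`

Two bonds carry the change in this step: C6-C8 forms and C6-C4 breaks. Everything else has to be asked of the calculation, one question at a time.

The reactant is `C=[C:4]([C-:8]=[NH2+:1])/[C:6](O)=C\C`. In it C4 holds three carbon neighbours: a terminal methylene group, the carbon C8, and C6. C8 is drawn with a negative formal charge and a double bond to N1, which bears two hydrogens and a positive formal charge. C6 belongs to the side chain, where it bears a hydroxyl group and a double bond to a carbon that holds a methyl group. The product is `C=[C:4]=[C:8](/[C:6](O)=C\C)[NH2:1]`. There the side chain hangs on C8, N1 is a plain amino group on the same carbon, and C4 stands in the middle of two cumulated double bonds. As drawn, C8-N1 drops to a single bond and C8-C4 rises to a double bond. The whole side chain thus moves from one carbon to its neighbour, and C4, C6 and C8 are the three reacting atoms that form a ring at the transition state.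

What has to be known? How high is the barrier? Where on the path does the transition state lie? How do the lengths of the forming and the breaking bond stand at the points where one can look? Is there one stage or are there several?

Two conventions come ahead of any number. On the measure of bonding, bond orders are Wiberg bond orders in the IAO basis. On the energies, energies are given in electronic energy at B3LYP-D3(BJ)/def2-SVP in the gas phase, unless something else is named, and a barrier is counted from the minimum at the reactant end of the path.

The place to begin is the reactant end of the stretch, and the thing to look at is the gap between C6 and C8 set against the bond that still ties C6 to C4. The calculation finds that 1% into the stretch of the path in which the bonds change, the electronic energy at B3LYP-D3(BJ)/def2-SVP in the gas phase stands at 9.3 kcal/mol above the minimum at the reactant end of the path; C6-C8 is 2.36 Å long (bond order 0.04), C6-C4 is 1.51 Å long (0.95).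

Where is the top? The calculation places it plainly: the transition state lies at 63% of the stretch of the path in which the bonds change. A sceptic asks next what that position means in terms of the bonds themselves, and judged by how far the bond changes have come, the transition state is central. Which of the two bonds stands further on at that point? There, C6-C8 is further along than C6-C4 at the transition state. As for hidden resting places along the way, the path has a single stage.

How high is the top, then? The path's own level gives a barrier of 34.4 kcal/mol in electronic energy above the minimum at the reactant end of the path at B3LYP-D3(BJ)/def2-SVP in the gas phase. One functional alone is thin ground for a height, and a second energy on the same geometry gives a barrier of 36.4 kcal/mol in electronic energy above the minimum at the reactant end of the path at ωB97M-V/def2-TZVP//B3LYP-D3(BJ)/def2-SVP in the gas phase.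

What remains is the far side of the summit. The same two distances are to be read again there, along with the energy that belongs to them. The calculation finds that 75% into the stretch of the path in which the bonds change, the electronic energy at B3LYP-D3(BJ)/def2-SVP in the gas phase stands at 28.8 kcal/mol above the minimum at the reactant end of the path; C6-C8 is 1.55 Å long (bond order 0.84), C6-C4 is 1.90 Å long (0.31).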